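Two molecules meet here. `[N-:9]=[N+:2]=[O:1]` is a chain of three atoms, with the nitrogen N2 in the middle, bonded to oxygen O1 and to nitrogen N9. `COc1ccc([C:5]#[CH:7])cc1` has a triple bond between two carbons that carry different groups: C5 bears the benzene ring, whose para position holds a methoxy group, and C7 bears a single hydrogen.

What can these two do with each other? O1 and N9 can each bond to either carbon of the triple bond, and there are two ways to pair them. One way is `[N-:9]=[N+:2]=[O:1].COc1ccc([C:5]#[CH:7])cc1>>COc1ccc(-[c:5]2[n:9][n:2][o:1][cH:7]2)cc1`: O1-C7 forms and N9-C5 forms, and this path goes by the name substituted carbon at nitrogen. The other way is `[N-:9]=[N+:2]=[O:1].COc1ccc([C:5]#[CH:7])cc1>>COc1ccc(-[c:5]2[o:1][n:2][n:9][cH:7]2)cc1`: O1-C5 forms and N9-C7 forms, and this path goes by the name substituted carbon at oxygen. Each product has a ring of five atoms, made of O1, N2, N9, C5 and C7, with the methoxy-bearing benzene ring on C5 and a hydrogen on C7. The two products differ in which carbon stands next to oxygen.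

Which pairing should have the lower barrier? From the structures alone, the forecaster reasoned that the methoxy group would push electron density through the ring into the triple bond. It reasoned that the occupied orbital of the alkyne would then be largest on C7. The forecaster expected that the empty orbital of the three-atom chain would be concentrated on N9 and not on O1. The best pairing would then put N9 with C7 and leave O1 to bond to C5. The forecaster expected that the substituted carbon at oxygen path would have the lower barrier.

Unless the sentence names something else, read every energy as electronic energy at ωB97M-V/def2-TZVP on geometries from B3LYP-D3(BJ)/def2-SVP in the gas phase and every barrier as measured from the separated molecules. The blind forecast that the substituted carbon at oxygen path would have the lower barrier does not hold: the barrier in electronic energy above the separated molecules at ωB97M-V/def2-TZVP//B3LYP-D3(BJ)/def2-SVP in the gas phase on the substituted carbon at oxygen path, 28.9 kcal/mol, and that on the substituted carbon at nitrogen path, 29.7 kcal/mol, are about the same.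

Put as one gap, the barrier in electronic energy above the separated molecules at ωB97M-V/def2-TZVP//B3LYP-D3(BJ)/def2-SVP in the gas phase of the substituted carbon at nitrogen path and that of the substituted carbon at oxygen path lie 0.8 kcal/mol apart, which counts as about the same. On these energies, the substituted carbon at oxygen path and the substituted carbon at nitrogen path lie too close to name a winner.

How far have the bonds come at each saddle point? The bond orders are of Wiberg's kind, in the IAO basis, at B3LYP-D3(BJ)/def2-SVP. At both transition states the reacting atoms form a ring of five atoms. The transition state is early in both paths.

Take the path with the substituted carbon at nitrogen, where the new bonds are O1-C7 and N9-C5. Here O1-C7 has made 25% of its change in bond order at the transition state of the substituted carbon at nitrogen path, and N9-C5 has made 29% of its change in bond order. In the calculation, N9-C5 and O1-C7 are about equally far along at the transition state of the substituted carbon at nitrogen path.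

On the other path the new bonds are O1-C5 and N9-C7. There O1-C5 has made 20% of its change in bond order at the transition state of the substituted carbon at oxygen path, and N9-C7 has made 32% of its change in bond order.

How do the two saddle points look when set side by side? The mean share of their change in bond order that the two forming bonds have made at the transition state of the substituted carbon at oxygen path, 26%, and that at the transition state of the substituted carbon at nitrogen path, 27%, are about the same. A second measure takes the two new bonds as a pair: the synchronicity at the transition state of the substituted carbon at oxygen path, 0.77, is smaller than that at the transition state of the substituted carbon at nitrogen path, 0.92.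

What remains is the two products, the rings as drawn. The reaction energy in electronic energy between the separate, relaxed molecules of the two sides at ωB97M-V/def2-TZVP//B3LYP-D3(BJ)/def2-SVP in the gas phase on the substituted carbon at oxygen path, -46.8 kcal/mol, is lower than that on the substituted carbon at nitrogen path, -44.8 kcal/mol.

The same two transition states can also be read at the level of the geometries. The barrier in electronic energy above the separated molecules at B3LYP-D3(BJ)/def2-SVP in the gas phase on the substituted carbon at oxygen path, 22.8 kcal/mol, is lower than that on the substituted carbon at nitrogen path, 24.2 kcal/mol.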